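Take the bonds that have to be made and broken, and read them off this reaction by their atom labels: `C[CH:1]=[N+:9]=[N-:3].C/[CH:2]=[CH:6]/C=O>>C[C@H:1]1[N:9]=[N:3][C@H:6](C=O)[C@H:2]1C`. As drawn, from left to right, this step is a 1,3-dipolar cycloaddition of a diazo compound to an alkene.

What are the two molecules? The diazo compound is diazoethane, a chain of C1, N9 and N3, with one double bond from C1 to N9 and another from N9 to N3. C1 carries a methyl group and one hydrogen. N9 bears the formal positive charge, and N3, the end of the chain, bears the formal negative charge. The alkene is crotonaldehyde, drawn trans. Its double bond joins C2 and C6. C2 carries a methyl group and one hydrogen, and C6 carries the aldehyde group and one hydrogen.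

Which bonds are new? Two bonds form. C1-C2 is a new bond, between the carbon of the diazo compound and the alkene carbon with the methyl group. N3-C6 is the other new bond, between the end of the nitrogen chain and the alkene carbon with the aldehyde group. And the bonds already there? C1-N9 drops to a single bond. C2-C6 drops to a single bond. N9-N3 is drawn as a double bond on both sides of the arrow.

The product is a neutral five-membered ring of C1, N9, N3, C6 and C2. Each of its three ring carbons is drawn with a defined configuration and bears one hydrogen: C1 and C2 each keep a methyl group, and C6 keeps the aldehyde group.

Counted from the separated molecules; in this class two molecules meet at the saddle point; all at B3LYP-D3(BJ)/def2-SVP in the gas phase, the geometries and harmonic frequencies too. The energy that vibrations keep at absolute zero, the zero-point energy, differs between starting point and saddle point: that difference is added. 6.0 kcal/mol in electronic energy, 8.0 kcal/mol with zero-point energy: a correction of +2.0 kcal/mol. Four in five of 641 counted reactions of the class show a correction from +1.2 kcal/mol to +2.0 kcal/mol, median +1.6 kcal/mol. Adding 1.6 kcal/mol to the electronic barrier of each of these reactions gave the one with zero-point energy to within 0.4 kcal/mol in at least four cases in five: the margin to keep. This reaction's own sum, 7.6 kcal/mol, misses the computed 8.0 kcal/mol by 0.4 kcal/mol: inside the margin.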